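The forecaster could see the structures and the bonds that change, and it could see no computed number. The step as drawn is `COC(=O)[C@@:9]12C[C@](C)(C=O)[C@@H:8]([CH:2]=[N:3]1)[N:1]=[N:7]2>>COC(=O)[C:9]1=[N:3][CH:2]=[CH:8][C@@](C)(C=O)C1.[N:1]#[N:7]`. The step drawn here, read from left to right, is a retro-Diels-Alder loss of dinitrogen from the bicyclic adduct of an azine and an alkene. In the reactant, C9 and C8 are the bridgeheads of a bicycle with three two-atom bridges: N3 and C2, N7 and N1, and a methylene carbon joined to the carbon that bears the methyl and formyl groups. C9 also carries the ester group. Two bonds break, C9-N7 and N1-C8, and N1 and N7 leave as dinitrogen. N1-N7 rises to a triple bond, and in the ring left behind, C9-N3 rises to a double bond, C8-C2 rises to a double bond, and C2-N3 drops to a single bond. That product ring has six members.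

The forecaster reasoned that the two breaking bonds would be unequal. It reasoned that the ester group and the adjacent nitrogen should steady a partial radical or positive charge developing on C9. C8 should draw allylic-type stabilisation from the neighbouring C2-N3 double bond and should lack any further activating group. The forecaster concluded that C9-N7 should be stretched clearly beyond N1-C8 at the transition state, with both bonds only moderately stretched. The forecaster argued that dinitrogen would be an exceptionally stable fragment to lose and that the ring would gain conjugated double bonds. It concluded that the step should be strongly exergonic and that the transition state should be early. The forecaster reasoned that the conjugation gained should lower the barrier slightly.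

At the C9 end of the azo bridge, computed geometry gives C9-N7 at 1.52 Å at the reactant end of the path and C9-N7 at 1.84 Å at the transition state. The forecast of 2.12 Å for C9-N7 is 0.28 Å longer than the calculated value. At the C8 end stand N1-C8 at 1.51 Å at the reactant end of the path and N1-C8 at 1.77 Å at the transition state. The forecast of 1.92 Å for N1-C8 is 0.15 Å longer than the calculated value and counts as a hit.

The transition state is s-trans: the non-reacting carbonyl group on C9 has its oxygen on the side of its bond to C9 away from the forming double bond C9-N3. The optimised structure carries a single imaginary frequency of 481i cm-1. C9-N7 makes up 50% of the stretching of the two breaking bonds in the imaginary mode, and N1-C8 makes up 50% of the stretching of the two breaking bonds in the imaginary mode. The path runs in one stage.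

For the electronic picture of this structure, bond orders are Wiberg bond orders in the IAO basis and charges are IAO charges, at B3LYP-D3(BJ)/def2-SVP. The bond order of N1-C8 at the transition state, 0.62, is larger than that of C9-N7, 0.55. Between the departing nitrogens stands an N7-N1 bond order of 2.32 at the transition state. Within the ring, the calculation has a C9-N3 bond order of 1.25, a C8-C2 bond order of 1.21 and a C2-N3 bond order of 1.61.

How far along the path does this structure lie? C9-N7 stands at 39% of its change in bond order, and N1-C8 stands at 33% of its change in bond order. The two breaking bonds have made 36% of their change in bond order on average, with a synchronicity of 0.91 at the transition state. The blind forecast that the transition state would be early holds: the transition state is early.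

Energies remain. For these, energies are given in free energy (low modes after Grimme, 1 M) at ωB97M-V/def2-TZVP//B3LYP-D3(BJ)/def2-SVP in the gas phase, unless something else is named, and a barrier is counted from the minimum at the reactant end of the path. Overall the calculation arrives at a reaction energy in free energy (low modes after Grimme, 1 M) between the minima at the two ends of the path at ωB97M-V/def2-TZVP//B3LYP-D3(BJ)/def2-SVP in the gas phase that comes to -45.7 kcal/mol. The step carries a barrier in free energy (low modes after Grimme, 1 M) above the minimum at the reactant end of the path at ωB97M-V/def2-TZVP//B3LYP-D3(BJ)/def2-SVP in the gas phase that comes to 7.6 kcal/mol. The blind forecast of 28.0 kcal/mol for the barrier in free energy (low modes after Grimme, 1 M) above the minimum at the reactant end of the path at ωB97M-V/def2-TZVP//B3LYP-D3(BJ)/def2-SVP in the gas phase lies 20.4 kcal/mol over the calculated value.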